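`CCC(=O)[CH:5](C(=O)CC)[CH2:1][S@:8](C)=[O:2]`

In the reactant, C5 carries two propanoyl groups, the hydrogen H5 and the methylene carbon C1, so the molecule is a diketone whose two carbonyl carbons both sit on C5. C1 in turn carries the sulfur S8, a stereocentre as drawn, and S8 bears a methyl group and the oxygen O2. The step as drawn is `CCC(=O)[CH:5](C(=O)CC)[CH2:1][S@:8](C)=[O:2]>>CCC(=O)[C:5](C(=O)CC)=[CH2:1].C[S:8][OH:2]`. As drawn, from left to right, this step is a sulfoxide syn elimination.

Which bonds change? H5 passes from carbon to oxygen: the C5-H5 bond breaks and the H5-O2 bond forms. The C1-S8 bond breaks in the same step, which parts the sulfur fragment from the carbon skeleton and gives two product molecules.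

What is new in the products? In `[CH2:1]=[C:5](C(=O)CC)C(=O)CC` the C5-C1 bond rises to a double bond, and C1 is a methylene end. In `C[S:8][OH:2]` the S8-O2 bond drops to a single bond, and O2 now bears the former H5, a hydroxyl group on S8 beside the methyl group.

The geometries come from B3LYP-D3(BJ)/def2-SVP; the barriers, electronic energies in the gas phase, count from the reactant at its lowest located minimum. From B3LYP-D3(BJ)/def2-SVP to ωB97M-V/def2-TZVP this step's barrier goes from 11.3 kcal/mol to 19.3 kcal/mol: by +8.0 kcal/mol. In its class the 121 steps computed alike have a median move of +12.1 kcal/mol; between +10.0 kcal/mol and +14.5 kcal/mol fall eight of ten moves: this step lies under the lower end of that span. What carries over to a next step computed alike is the barrier at B3LYP-D3(BJ)/def2-SVP plus the class's median, with an allowance of 2.4 kcal/mol, as an estimate of the barrier at ωB97M-V/def2-TZVP: in the class itself that held for eight of ten or more of the steps. Left as it stands, this step's 11.3 kcal/mol at B3LYP-D3(BJ)/def2-SVP lies 8.0 kcal/mol from its barrier at ωB97M-V/def2-TZVP; with the median added the sum reads 23.4 kcal/mol and misses by 4.1 kcal/mol: outside the allowance. The 121 steps counted do not include this step.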